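`C[C@:8]1(c2ccc(C#N)cc2)[CH:1]=[CH:9][CH2:7][S:5]1(=O)=O>>C/[C:8](c1ccc(C#N)cc1)=[CH:1]\[CH:9]=[CH2:7].O=[S:5]=O`

`CC(C)C[C@@:8]1(C)[CH:1]=[CH:9][CH2:7][S:5]1(=O)=O>>CC(C)C/[C:8](C)=[CH:1]/[CH:9]=[CH2:7].O=[S:5]=O`

The pair shown is made of two reactions of a single class: from left to right as drawn, a cheletropic loss of sulfur dioxide from a 3-sulfolene to a diene each time.

The single change between the two structures is the group on C8: a 4-cyanophenyl group in the 4-cyanophenyl member, an isobutyl group in the isobutyl member. Left-hand side, each member: one molecule, a five-membered ring running S5, C8, C1, C9, C7 and back to S5, with two oxygens on S5, a double bond between C1 and C9, and a methyl group beside the varied group on C8. Right-hand side, each member: two molecules, an open-chain diene with C8 and C7 at its ends, and sulfur dioxide, which holds S5 and both its oxygens.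

Bonds, the same for both members: C8-S5 and C7-S5 are lost, which opens the ring. C8-C1 rises to a double bond. C9-C7 rises to a double bond. C1-C9 drops to a single bond. No pair of atoms unbonded on the left is bonded on the right.

Where the varied group sits: directly on C8 on both sides, and C8 is an atom whose bonds change. In the 4-cyanophenyl member a benzene ring carbon is bonded to C8, and the cyano group stands on the ring carbon opposite it. In the isobutyl member a methylene carbon is bonded to C8, and the branch point with its two methyl groups stands one atom out from that methylene.

Right-hand side less left-hand side, taken between the separate, relaxed molecules of the two sides: that is either member's reaction energy; what is compared throughout is the reaction energy at B3LYP-D3(BJ)/def2-SVP in the gas phase; neither kind of energy has structures of its own: structures and harmonic frequencies are those of B3LYP-D3(BJ)/def2-SVP; a difference of 1.0 kcal/mol or less is too close to call; above that, the lower reaction energy is the more negative or less positive one; the conditions behind a free energy are an ideal gas at 1 atm for each molecule, and 298.15 K; two product molecules have more free motion than the one reactant had, and only the free energy counts that gain of entropy.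

For the reaction energy in electronic energy the calculation returns 5.4 kcal/mol for the 4-cyanophenyl member and 9.6 kcal/mol for the isobutyl member, so that the 4-cyanophenyl member lies 4.2 kcal/mol lower.

The 4-cyanophenyl member's reaction energy in free energy amounts to -11.6 kcal/mol, the isobutyl member's to -8.9 kcal/mol; the 4-cyanophenyl member's reaction energy is the lower of the two, by 2.7 kcal/mol.

On paper, the isobutyl member's reaction forwards and the 4-cyanophenyl member's backwards add up to an exchange, whose energy is the isobutyl member's reaction energy less the 4-cyanophenyl member's.

The step from electronic energy to free energy changes the reaction energy of the 4-cyanophenyl member by -17.0 kcal/mol and that of the isobutyl member by -18.5 kcal/mol; the difference between the two changes by 1.5 kcal/mol, from +4.2 kcal/mol to +2.7 kcal/mol.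

Within the class (365 counted pairs from 285 reactions), this change of the kind of energy shifts a reaction energy by 16.4 kcal/mol and the difference within a pair by 0.4 kcal/mol, median sizes; in eight pairs out of ten the difference changes by at most 0.8 kcal/mol; ranking is possible in electronic energy for 269 pairs: in free energy the ranking comes out the same in 248, opposite in none, too close to call in 21; this pair is part of that count.

For a pair of the class that was not counted, the difference in electronic energy serves as the estimate in free energy, to within 0.8 kcal/mol eight times out of ten; in 248 of the 269 ranked pairs the lower member stays the same; the 0.4 kcal/mol of a difference compares with 16.4 kcal/mol for a reaction energy on its own: at least double; the counts compare one setting with the other and give no verdict on the harmonic treatment.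

For this pair the rule is off by 1.5 kcal/mol, a miss outside the 0.8 kcal/mol that covers eight pairs in ten; in electronic energy as in free energy, the lower reaction energy belongs to the 4-cyanophenyl member.

How often such an estimate holds was counted on some computed cases of the class; for further cases it may hold less often.

On the same geometries the more reliable ωB97M-V/def2-TZVP gives electronic reaction energies of +13.7 kcal/mol for the 4-cyanophenyl member and +15.9 kcal/mol for the isobutyl member. In free energy, by the same corrections as above, they become -3.3 kcal/mol for the 4-cyanophenyl member and -2.6 kcal/mol for the isobutyl member, so there the two reaction energies are too close to rank.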